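`CN[CH:5]1[O:2][CH:8]1N`

At the saddle point the reacting atoms C5, H5, C8 and O2 form a ring of four atoms, and every bond that changes lies in it. The step is `CN[CH:5]1[O:2][CH:8]1N>>CN[C:5](=[O:2])[CH2:8]N`.

What do the drawn structures ask for? In the reactant `CN[CH:5]1[O:2][CH:8]1N`, C5, O2 and C8 make up a three-membered ring. C5 carries H5 and the methylamino group, and C8 carries the amino group. In `CN[C:5](=[O:2])[CH2:8]N` that small ring is gone. C8-O2 breaks. C5-H5 breaks, and C8-H5 forms, so the hydrogen passes from one ring carbon to its neighbour. C5-O2 rises to a double bond, and C5 ends as the carbonyl carbon of an amide, with C8 as a methylene group beside it.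

On which structures do the energies stand? The saddle point and the minima on both sides of it were optimised at B3LYP-D3(BJ)/def2-SVP in the gas phase; each further level is a single point on those geometries. As for the convention, unless something else is named, an energy here is an electronic energy at B3LYP-D3(BJ)/def2-SVP in the gas phase, and a barrier is counted from the minimum at the reactant end of the path.

How high is the passage over this saddle point, and where does the path end? The geometry's own level yields a barrier of 29.6 kcal/mol in electronic energy above the minimum at the reactant end of the path at B3LYP-D3(BJ)/def2-SVP in the gas phase. Between the two ends it finds a -31.2 kcal/mol reaction energy in electronic energy between the minima at the two ends of the path at B3LYP-D3(BJ)/def2-SVP in the gas phase.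

What does the dispersion term contribute? With the term left out, the calculation gives a barrier of 30.1 kcal/mol in electronic energy above the minimum at the reactant end of the path at B3LYP/def2-SVP//B3LYP-D3(BJ)/def2-SVP in the gas phase. Put as a shift, at B3LYP-D3(BJ)/def2-SVP, in electronic energy, the D3(BJ) dispersion term moves the barrier, counted from the minimum at the reactant end of the path, by 0.5 kcal/mol, which counts as about the same. For the two ends the same level has a -30.5 kcal/mol reaction energy in electronic energy between the minima at the two ends of the path at B3LYP/def2-SVP//B3LYP-D3(BJ)/def2-SVP in the gas phase.

What comes out at the next level, which differs in its basis set too? The single points there show a barrier of 34.7 kcal/mol in electronic energy above the minimum at the reactant end of the path at M06-2X/def2-TZVP//B3LYP-D3(BJ)/def2-SVP in the gas phase. Set against B3LYP-D3(BJ)/def2-SVP, M06-2X/def2-TZVP//B3LYP-D3(BJ)/def2-SVP raises the barrier, counted from the minimum at the reactant end of the path, by 5.1 kcal/mol, both in electronic energy in the gas phase. The ring opening itself comes out as a -26.7 kcal/mol reaction energy in electronic energy between the minima at the two ends of the path at M06-2X/def2-TZVP//B3LYP-D3(BJ)/def2-SVP in the gas phase.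

And at the remaining level? Here the saddle point stands at a barrier of 32.1 kcal/mol in electronic energy above the minimum at the reactant end of the path at ωB97M-V/def2-TZVP//B3LYP-D3(BJ)/def2-SVP in the gas phase. The two minima are separated by a -28.3 kcal/mol reaction energy in electronic energy between the minima at the two ends of the path at ωB97M-V/def2-TZVP//B3LYP-D3(BJ)/def2-SVP in the gas phase. Set against B3LYP-D3(BJ)/def2-SVP, ωB97M-V/def2-TZVP//B3LYP-D3(BJ)/def2-SVP raises the barrier, counted from the minimum at the reactant end of the path, by 2.5 kcal/mol, both in electronic energy in the gas phase.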